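Start with the ring in which the bonds change: at the saddle point the reacting atoms form a ring of six. Where do you find those six atoms? Read them off the reaction as drawn: `CS[C:4](=[S:3])[O:7][C@@H:5](C=O)[CH3:1]>>CS[C:4]([SH:3])=[O:7].O=C[CH:5]=[CH2:1]`. The step drawn here, read from left to right, is a Chugaev elimination.

Take the reactant, `CS[C:4](=[S:3])[O:7][C@H:5]([CH3:1])C=O`, a xanthate ester. C4 is the thiocarbonyl carbon: you see a double bond to S3, a single bond to O7, and a methylthio group, whose sulfur stands outside the reacting atoms. O7 links C4 to C5. And what sits on C5? One hydrogen, a formyl group, and C1, a methyl carbon with three hydrogens, one of them H1. As drawn, C5 is a stereocentre. Now trace the ring of the saddle point: H1, S3, C4, O7, C5, C1, and round to H1 again.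

Which bonds change? One bond forms: H1-S3, the new bond from sulfur to hydrogen. Two bonds break: H1-C1 and C5-O7. Three others change their order: C1-C5 rises to a double bond, O7-C4 rises to a double bond, and C4-S3 drops to a single bond.

What comes out? Two molecules. In `CS[C:4](=[O:7])[SH:3]`, S3 now bears the former H1, C4 bears O7 as a carbonyl oxygen, and the methylthio group stays in place. In `[CH2:1]=[CH:5]C=O`, acrolein, C1 is a methylene end, double-bonded to C5, which keeps its hydrogen and its formyl group and is a stereocentre no longer.

B3LYP-D3(BJ)/def2-SVP for energies, geometries and harmonic frequencies alike, an ideal gas at 298.15 K and 1 atm; in this class one molecule passes through the saddle point, and barriers count from the reactant at its lowest located minimum. Added here are the changes in zero-point energy and thermal enthalpy and the entropy term, which is minus the temperature times the change in entropy. This reaction's barrier: 37.7 kcal/mol in electronic energy, 33.1 kcal/mol in free energy; the correction is -4.6 kcal/mol. The entropy term alone comes to -0.6 kcal/mol: a single molecule keeps its translation and nearly all its rotation on the way to the saddle point. Four in five of 109 counted reactions of the class show a correction from -5.9 kcal/mol to -3.2 kcal/mol, median -4.8 kcal/mol; here it lies inside that range. For a further reaction of the class: its electronic barrier less 4.8 kcal/mol, margin 1.6 kcal/mol: enough in at least four of five counted reactions. For this reaction the median correction gives 32.9 kcal/mol, the computed barrier 33.1 kcal/mol: a gap of 0.2 kcal/mol, inside the margin. On the same geometries the more reliable ωB97M-V/def2-TZVP gives this step an electronic barrier of 44.8 kcal/mol.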